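Which bonds have to be made and broken in `COC/[C:2](C)=[S+:9]/[O-:1].FC(F)(F)[C:3]#[C:5]C(F)(F)F>>COC[C@@:2]1(C)[S:9][O:1][C:5](C(F)(F)F)=[C:3]1C(F)(F)F`, what becomes of C2-C3, O1-C5, C2-S9 and C3-C5, and what barrier does the step have? The step drawn here, read from left to right, is a 1,3-dipolar cycloaddition of a sulfine (a thiocarbonyl oxide) to an alkyne. Two bonds form, C2-C3 and O1-C5, and none of the bonds drawn on the left breaks outright. C2-S9 drops to a single bond, and C3-C5 drops to a double bond. The sulfine `COC/[C:2](C)=[S+:9]/[O-:1]` holds C2, S9 and O1 in a chain of three atoms. C2 stands at the carbon end of that chain: besides its double bond to S9 it bears a methyl group and a methoxymethyl group, and it carries no hydrogen of its own. S9 stands in the middle, bonded to C2 and O1 alone, with a formal positive charge. O1 stands at the oxygen end, bonded to S9 alone, with a formal negative charge. The alkyne `FC(F)(F)[C:3]#[C:5]C(F)(F)F` brings C3 and C5, joined by a triple bond. Each of these two carbons bears one trifluoromethyl group and nothing else, so the two ends of the alkyne are drawn alike. The product `COC[C@@:2]1(C)[S:9][O:1][C:5](C(F)(F)F)=[C:3]1C(F)(F)F` has a new ring of five atoms, running C2, S9, O1, C5, C3 and closed by the two new bonds. C2 is now a stereocentre as drawn, with a methyl group, a methoxymethyl group, S9 and C3 around it, and the formal charges on S9 and O1 are gone. Geometries from B3LYP-D3(BJ)/def2-SVP; on them electronic energies in the gas phase, barriers from the separated molecules. Between B3LYP-D3(BJ)/def2-SVP and B3LYP-D3(BJ)/def2-TZVP this step's barrier moves by +11.1 kcal/mol: from 4.1 kcal/mol to 15.2 kcal/mol. Of its class 511 steps are computed alike: for them that move has a median of +8.2 kcal/mol, and eight of ten lie between +6.9 kcal/mol and +9.8 kcal/mol: this step lies over the upper end of that span. For a next step of this class computed alike: add the class's median to the barrier at B3LYP-D3(BJ)/def2-SVP and allow for 1.6 kcal/mol: so near the sum came to the barrier at B3LYP-D3(BJ)/def2-TZVP in eight of ten or more of these steps. This step's own sum, 12.3 kcal/mol, misses its barrier at B3LYP-D3(BJ)/def2-TZVP by 2.9 kcal/mol: more than the allowance.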